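Let us put the step on the board and read the bonds off it: `c1(OC(F)(F)F)[c:9]c(cc(-c2cnccc2)c1)N(C(=O)N1c2cc(c(C)cc2CC1)Cl)C[CH:5]=[CH2:4]>>c1c(OC(F)(F)F)[c:9]2c(cc1-c1cccnc1)N(C[CH:5][CH2:4]2)C(=O)N1CCc2c1cc(c(C)c2)Cl`. C4-C9 is the one new bond, and it closes a ring. C4-C5 becomes a single bond. No bond is drawn as breaking.

The drawing shows an attack of an aryl radical on an allyl group that closes a six-membered ring.

Which groups sit on or next to the reacting atoms? C9 is the radical carbon of the aryl ring. On one side it has the ring carbon bearing the allyl nitrogen, and on the other the ring carbon bearing the trifluoromethoxy group. C4 is the terminal methylene of the allyl group, and C5 carries one hydrogen and the methylene attached to that nitrogen. The same nitrogen bears the carbonyl group, which links it to a second nitrogen in the bicycle with the chlorine and the methyl group. In the product the unpaired electron sits on C5, inside the new ring, and C4 is a methylene between C5 and C9.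

How close are C4 and C9 at the saddle point, and how far has C4-C5 stretched there? The calculation yields a C4-C9 distance of 2.39 Å in the transition state, beside a C4-C5 length of 1.34 Å in the transition structure. For comparison, we write up a C4-C5 distance of 1.32 Å at the reactant end of the path and a C4-C5 distance of 1.49 Å at the product end of the path. The new bond itself comes to a C4-C9 distance of 1.51 Å at the path's product end.

Now the energies: gas-phase electronic energy is meant, measured from the minimum on the reactant side. A neural network potential named OrbMol v2 supplied both energies and geometries. How high is the climb? For this closure we have a barrier of 1.6 kcal/mol. And where does the step finish? The closure comes out with a reaction energy of -44.0 kcal/mol, from start to end of the path. The barrier is that of a single initial conformer. The potential approximates ωB97M-V with def2-TZVPD.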